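Question: in the reaction `[Cl:1][C:6][Cl:7].CC(=O)OCC[C:8]#[CH:4]>>CC(=O)OCC[C:8]1=[CH:4][C@@:6]1([Cl:1])[Cl:7]`, what does each molecule bring to the step, and which bonds are new on the product side?

As drawn, from left to right, this step is an addition of a singlet carbene to an alkyne (a cyclopropene forms).

The carbene `[Cl:1][C:6][Cl:7]` is a single carbon atom, C6, with two chlorine atoms on it, Cl1 and Cl7; these are the only two bonds that C6 has on the reactant side. The alkyne `[CH:4]#[C:8]CCOC(C)=O` has its triple bond between C4 and C8. C4 is the end of the chain and carries one hydrogen atom. C8 carries the substituent: two methylene groups in a row, then the oxygen atom of an acetate ester.

The product `CC(=O)OCC[C:8]1=[CH:4][C:6]1([Cl:1])[Cl:7]` is one molecule that holds every atom of both reactants, and it contains a three-membered ring. Two bonds form, both at C6: C6-C4 is a new bond and C6-C8 is a new bond. C6 has four single bonds on the product side. C4-C8 drops to a double bond. The drawing shows no pair of atoms coming apart: the one bond that is gone is the third bond between C4 and C8, and those two atoms remain directly bonded.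

Throughout this class two molecules become one; both reaction energies are taken between the separate, relaxed molecules of the two sides, the reactant side's energy being taken off the product side's; the level is B3LYP-D3(BJ)/def2-SVP in the gas phase, for geometries and harmonic frequencies too; 298.15 K, every species an ideal gas at 1 atm.

In electronic energy the reaction energy is -75.0 kcal/mol, in free energy -58.3 kcal/mol: this step's correction comes to +16.7 kcal/mol.

By itself the entropy term is +13.8 kcal/mol: of two molecules' translation and rotation only one molecule's is left in the product; the remaining +2.9 kcal/mol of the correction comes from zero-point energy and thermal enthalpy.

Over 22,021 computed steps of every class in which two molecules become one (up to 28 non-hydrogen atoms), around a median of +18.1 kcal/mol, four in five of the corrections lie from +16.1 kcal/mol to +19.7 kcal/mol; a step of an unknown class can go by this: add 18.1 kcal/mol to its electronic reaction energy, give or take 2.0 kcal/mol. That count is mostly of cycloadditions, though, and a whole class of any kind can lie outside its margin, often at about 15 kcal/mol.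

Set apart as this class, 239 counted steps show a median correction of +16.0 kcal/mol, with +15.2 kcal/mol to +16.9 kcal/mol for four in five; this step lies inside that range.

The reaction energy in free energy of a further step of this class is estimated by its electronic reaction energy plus 16.0 kcal/mol, the margin being 0.9 kcal/mol (how far that range reaches from its median); neither margin says how accurate a reaction energy is at this level: each measures the spread of the correction.

For this step the coarser estimate is -56.9 kcal/mol, the computed value -58.3 kcal/mol: 1.4 kcal/mol away, inside the coarser rule's margin of 2.0 kcal/mol.

The class's rule, worked likewise: -75.0 kcal/mol plus 16.0 kcal/mol gives -59.0 kcal/mol, 0.7 kcal/mol from the computed -58.3 kcal/mol, inside the class's margin of 0.9 kcal/mol; here the class's rule comes nearer. With the geometries unchanged, a better level, ωB97M-V/def2-TZVP, gives this step an electronic reaction energy of -68.0 kcal/mol.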